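Question: starting from `C=[C:7]([CH:1]=[O:3])[CH:5](N)[OH:9]`, how does the fragmentation to `N[CH:5]=[O:9]` and `C=[C:7]=[CH:1][OH:3]` run along its path, where does the transition state lie, and what does the climb cost?

The structures as drawn give the starting point. C7 is an alkene carbon that carries a terminal methylene group, the aldehyde carbon C1 and the carbon C5. C1 is doubly bonded to O3. C5 bears an amino group and the hydroxyl oxygen O9, which holds H9. Six bonds change. O3-H9 forms. O9-H9 breaks. C5-C7 breaks. Around them, C5-O9 rises to a double bond, C7-C1 rises to a double bond, and C1-O3 drops to a single bond. The six atoms O9, C5, C7, C1, O3 and H9 make up the ring of the transition state.

The forecaster reasoned that a hydrogen shift around such a closed ring of six atoms would need a single transition state and no intermediate, so it expected the path to run in one stage. The forecaster argued that the amino group on C5 should support the carbonyl group growing there, which would ease the cleavage at C5. The forecaster thought that the hydroxyallene fragment would be poorer in stability than the conjugated aldehyde, so the position of the transition state was expected to be central. On the sequence, the forecaster held that moving a hydrogen between two oxygen atoms should be cheap, whereas the carbon-carbon cleavage would have to wait for both new pi systems to develop. It therefore guessed that the hydroxyl bond to hydrogen would change ahead of the carbon-carbon bond. For the height of the barrier, the forecaster judged that the usual range of such fragmentations should apply, and that the amino group would pull the value toward the low end of that range.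

Two conventions come before the numbers. Throughout, energies are given in electronic energy at B3LYP-D3(BJ)/def2-SVP in the gas phase, unless something else is named, and a barrier is counted from the minimum at the reactant end of the path. Likewise, by bond order is meant the Wiberg bond order in the IAO basis, by charge the IAO charge.

Now along the path from the reactant end. The things to watch at a point in the opening part of the stretch are the position of H9 between its two oxygen atoms and the length of the carbon-carbon bond at C5. The calculation gives this much: 24% into the stretch of the path in which the bonds change, the electronic energy at B3LYP-D3(BJ)/def2-SVP in the gas phase stands at 17.8 kcal/mol above the minimum at the reactant end of the path; O3-H9 is 1.63 Å long (bond order 0.13), O9-H9 is 0.98 Å long (0.74), C5-C7 is 1.81 Å long (0.76).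

What to look at next is the top of the profile, with the same three bonds. According to the calculation, 62% into that stretch the energy stands at 33.7 kcal/mol; O3-H9 is 1.29 Å long (bond order 0.36), O9-H9 is 1.14 Å long (0.50), C5-C7 is 2.19 Å long (0.32). As to the location of the saddle point, the transition state lies at 62% of the stretch of the path in which the bonds change. On that question, the blind forecast that the transition state would be central holds: judged by how far the bond changes have come, the transition state is central.

How do the two bonds to H9 relate to each other? The calculation finds that along the path O9-H9 and O3-H9 change together. For the hydrogen transfer against the carbon-carbon cleavage, the blind forecast that O9-H9 would change before C5-C7 along the path has the numbers leaning against it: they put C5-C7 ahead, though not by enough on every measure for a firm call. At the saddle point itself, C5-C7 is further along than O9-H9 at the transition state. On the form of the profile, the blind forecast that the path would run in one stage holds: the path runs in one stage.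

What remains is the cost. The calculation gives a barrier of 33.7 kcal/mol in electronic energy above the minimum at the reactant end of the path at B3LYP-D3(BJ)/def2-SVP in the gas phase. Beside it stands a barrier of 41.1 kcal/mol in electronic energy above the minimum at the reactant end of the path at ωB97M-V/def2-TZVP//B3LYP-D3(BJ)/def2-SVP in the gas phase. On the height, the blind forecast of 34.0 kcal/mol for the barrier in electronic energy above the minimum at the reactant end of the path at B3LYP-D3(BJ)/def2-SVP in the gas phase came out 0.3 kcal/mol too high, which counts as a hit.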